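`C/[N:5]=[CH:2]/[C:7](C)=[CH:1]\[O:9][SiH:8](C)C`

The bond N5-Si8 has to be made and the bond O9-Si8 has to be broken in `C/[N:5]=[CH:2]/[C:7](C)=[CH:1]\[O:9][SiH:8](C)C>>C[N:5](/[CH:2]=[C:7](/C)[CH:1]=[O:9])[SiH:8](C)C`. The step drawn here, read from left to right, is a 1,5-shift of a silyl group from oxygen to nitrogen. The reactant is an open chain running N5, C2, C7, C1, O9, with the silyl group on O9 at one end and a methyl group on N5 at the other. N5 is the imine nitrogen, double-bonded to C2. C2 bears one hydrogen and is joined by a single bond to C7. C7 carries a methyl group and is double-bonded to C1. C1 bears one hydrogen and O9, the oxygen of a silyl enol ether. Si8 bears one hydrogen and two methyl groups. Along the chain, N5-C2 drops to a single bond, C2-C7 rises to a double bond, C7-C1 drops to a single bond, and C1-O9 rises to a double bond. The product is an aldehyde at C1, and N5, now an amine nitrogen attached to the new C2-C7 double bond, bears Si8 beside its methyl group. Counted from the reactant at its lowest located minimum: electronic energies, gas phase, geometries from B3LYP-D3(BJ)/def2-SVP throughout. The barrier of this step: 9.0 kcal/mol at B3LYP/def2-SVP; 4.8 kcal/mol at B3LYP-D3(BJ)/def2-SVP; the move, -4.2 kcal/mol. The median move among 38 steps of its class computed alike is -1.7 kcal/mol; the middle eight tenths reach from -4.1 kcal/mol to -1.0 kcal/mol: this step lies under the lower end of that span. In size the class's median move, -1.7 kcal/mol, stays under the allowance, so the allowance matters more; what carries over to a next step computed alike is the barrier at B3LYP/def2-SVP plus the class's median, with an allowance of 2.4 kcal/mol, as an estimate of the barrier at B3LYP-D3(BJ)/def2-SVP: eight of ten or more of the counted steps lay inside. By themselves this step's two barriers differ by 4.2 kcal/mol; with the median added the sum reads 7.3 kcal/mol and misses by 2.5 kcal/mol: outside the allowance. This step does not belong to the 38 steps counted.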